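Question: in `COC(=O)[C:2]1=[C:8](F)[C@H:4]2O[C@@H:1]1[CH:5]=[CH:3]2>>COC(=O)[C:2]#[C:8]F.o1[cH:4][cH:3][cH:5][cH:1]1`, which bonds change between the labelled atoms, what is the barrier of this step in two kinds of calculation, and what is to be allowed for on a next step of its class?

Answer: the reactant `COC(=O)[C:2]1=[C:8](F)[C@@H:4]2[CH:3]=[CH:5][C@H:1]1O2` carries a methyl ester group on C2 and a fluorine atom on C8, and these two carbons are joined by a double bond. The step drawn here, read from left to right, is a retro-Diels-Alder loss of an alkyne from a 7-oxanorbornadiene to a furan.

In the reactant, C1 and C4 are the bridgehead carbons, and each bears one hydrogen. Three bridges link them: a single oxygen atom, the pair C2 and C8, and the pair C5 and C3. The carbons of this last pair are also joined by a double bond, and each bears one hydrogen and no other substituent. C1 is bonded to C2 and C5, while C4 is bonded to C8 and C3. The ester-bearing carbon therefore stands next to C1, and the fluorine-bearing carbon stands next to C4. The six ring carbons form a six-membered ring, and the oxygen bridge divides it into two five-membered rings, one containing C2 and C8, the other containing C5 and C3.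

Two bonds break: C4-C8 and C1-C2. C2-C8 rises to a triple bond. In the Kekulé form of the furan, C4-C3 and C5-C1 each rise to a double bond, and C3-C5 drops to a single bond. No hydrogen changes its carbon. The alkyne is new, with the ester group on C2 and fluorine on C8. The furan ring is also new: its oxygen links C1 and C4, and each of its four carbons bears one hydrogen.

Counted from the reactant at its lowest located minimum: electronic energies, gas phase, geometries from B3LYP-D3(BJ)/def2-SVP throughout. This step's barrier is 42.9 kcal/mol at B3LYP-D3(BJ)/def2-SVP and 40.6 kcal/mol at B3LYP-D3(BJ)/def2-TZVP: it moves by -2.3 kcal/mol. Among the 153 steps of its class computed alike the median move is -1.6 kcal/mol; between -2.4 kcal/mol and -1.2 kcal/mol lie eight of ten: this step lies inside that span. Add the class's median to a barrier at B3LYP-D3(BJ)/def2-SVP: in eight of ten or more of these steps the sum lay within 0.8 kcal/mol of the barrier at B3LYP-D3(BJ)/def2-TZVP; on a next step of the class allow for as much. Tried on this step: 41.3 kcal/mol expected, 40.6 kcal/mol found at B3LYP-D3(BJ)/def2-TZVP: off by 0.7 kcal/mol, inside the allowance. On the same geometries the more reliable ωB97M-V/def2-TZVP gives this step a barrier of 51.2 kcal/mol.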